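Bonds to make and break in `C/[N+:1]([CH2-:4])=[CH:3]\C#N.CC[C:8]#[CH:2]>>CC[C:8]1=[CH:2][CH2:4][N:1](C)[C@@H:3]1C#N`: C3-C8 forms, C4-C2 forms, and C8-C2, a triple bond on the left, stands as a double bond on the right. As drawn, from left to right, this step is a 1,3-dipolar cycloaddition of an azomethine ylide to an alkyne.

The ylide is `C/[N+:1]([CH2-:4])=[CH:3]\C#N`. Its centre is N1, which carries a methyl group and a formal plus charge. N1 has a double bond to C3 and a single bond to C4. C3 is a carbon with one hydrogen and a cyano group; C4 is a methylene end with the formal minus charge. C3 and C4 are the two termini of the dipole, and the molecule as a whole is neutral.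

The alkyne is `CC[C:8]#[CH:2]`, a terminal alkyne with four carbons. C2 is the end carbon and bears a hydrogen; C8 is the inner carbon and bears an ethyl group. Each partner has two different ends, so the drawing has to say which goes with which. Here the methylene end C4 pairs with the hydrogen-bearing C2, and the cyano-bearing C3 pairs with the ethyl-bearing C8.

The product `CC[C:8]1=[CH:2][CH2:4][N:1](C)[C@@H:3]1C#N` has a new five-membered ring of N1, C3, C8, C2 and C4, and no formal charges. N1 now has three single bonds, one of them to its methyl group. C3 is a stereocentre bearing hydrogen and the cyano group. The ring's double bond carries the ethyl group on C8 and a hydrogen on C2, and C4 is a ring methylene.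

The geometries come from B3LYP-D3(BJ)/def2-SVP; the barriers, electronic energies in the gas phase, count from the complex of the two partners. From the separated molecules this step's barrier at B3LYP-D3(BJ)/def2-SVP reads 0.0 kcal/mol; they first bind to a complex 6.7 kcal/mol below them, and from that complex the barriers here are counted. The depth of the complex is no sharp number here: in a double-zeta basis close partners borrow each other's basis functions, and that lowers both the complex and the transition state by a few kcal/mol against the separated molecules. At B3LYP-D3(BJ)/def2-SVP this step's barrier is 6.7 kcal/mol, at B3LYP-D3(BJ)/def2-TZVP 8.0 kcal/mol: a move by +1.3 kcal/mol. In its class, 137 steps computed alike, the same change comes to +0.9 kcal/mol in the median and to between +0.2 kcal/mol and +1.4 kcal/mol in eight of ten: this step lies inside that span. A next step of this class computed alike: its barrier at B3LYP-D3(BJ)/def2-SVP plus the class's median, give or take 0.7 kcal/mol, is what to expect at B3LYP-D3(BJ)/def2-TZVP: it held in eight of ten or more of these steps. This step's own sum, 7.6 kcal/mol, misses its barrier at B3LYP-D3(BJ)/def2-TZVP by 0.4 kcal/mol: within the allowance; taken as it is, the barrier at B3LYP-D3(BJ)/def2-SVP misses that at B3LYP-D3(BJ)/def2-TZVP by 1.3 kcal/mol; this step is one of the 137 steps counted.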